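Which bonds are made and broken in the step `Fc1cc(F)cc([C:6](c2cc(F)cc(F)c2)=[O+:5][O-:2])c1.[NH3:8]>>Fc1cc(F)cc([C:6](c2cc(F)cc(F)c2)([O:5][OH:2])[NH2:8])c1`, and what stands at the reacting atoms on each side of it?

C6-N8 forms, O2-H8 forms and N8-H8 breaks. As drawn, from left to right, this step is an addition of an N-H bond across a carbonyl oxide.

The left side holds two molecules. One is the carbonyl oxide `[O-:2][O+:5]=[C:6](c1cc(F)cc(F)c1)c1cc(F)cc(F)c1`: C6 is joined to O5 by a double bond and to two benzene rings, and O5 is joined to the terminal oxygen O2. Each ring bears two fluorine atoms, both meta to the ring carbon bonded to C6, and the molecule has four fluorine atoms in all. O5 carries a formal positive charge and O2 a formal negative charge. The other molecule is ammonia, `[NH3:8]`, in which N8 is bonded to H8 and to two further hydrogen atoms.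

The right side holds one molecule, `[NH2:8][C:6]([O:5][OH:2])(c1cc(F)cc(F)c1)c1cc(F)cc(F)c1`. The new bond C6-N8 joins the nitrogen of ammonia to the central carbon of the carbonyl oxide, and N8 now stands on C6 as an amino group with two hydrogen atoms. H8 passes from N8 to O2, where it closes a hydroperoxy group with O5 and O2. C6-O5 drops to a single bond. C6 has three neighbours on the left side and four on the right: N8, O5 and the two ring carbons. On the right side no atom carries a formal charge.

The geometries come from B3LYP-D3(BJ)/def2-SVP and stay the same at both levels; each reaction energy is taken between the separate, relaxed molecules of the two sides; electronic energies in the gas phase are used throughout. For this step the calculation gives a reaction energy of -43.4 kcal/mol at B3LYP-D3(BJ)/def2-SVP and of -35.6 kcal/mol at B3LYP-D3(BJ)/def2-TZVP; that is a shift of +7.8 kcal/mol. Within the class, over 41 counted steps, the shift has its median at +8.1 kcal/mol; +7.1 kcal/mol to +9.2 kcal/mol holds eight of ten; this step is among those counted and lies inside that span. For a further step in this class, add 8.1 kcal/mol to its reaction energy at B3LYP-D3(BJ)/def2-SVP to estimate the one at B3LYP-D3(BJ)/def2-TZVP, with a margin of 1.1 kcal/mol (how far that span reaches from its median); such a margin covers the move from one level to the other and says nothing of the error left at the second. This step by the rule: -43.4 kcal/mol plus 8.1 kcal/mol comes to -35.3 kcal/mol, where B3LYP-D3(BJ)/def2-TZVP gives -35.6 kcal/mol, a gap of 0.3 kcal/mol, inside the margin; taken over unchanged, the value at B3LYP-D3(BJ)/def2-SVP would lie 7.8 kcal/mol from the one at B3LYP-D3(BJ)/def2-TZVP. For steps much like this one the more reliable ωB97M-V/def2-TZVP puts the reaction energy about 11 kcal/mol lower than B3LYP-D3(BJ)/def2-TZVP does, which would make it about -47 kcal/mol for this step.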